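`COc1ccc(/[N:6]=[CH:8]/[C:7](C)=[N+:4]=[N-:1])cc1`

The bonds to be made and broken stand between the labelled atoms N6, N1, C8 and C7 of the reaction `COc1ccc(/[N:6]=[CH:8]/[C:7](C)=[N+:4]=[N-:1])cc1>>COc1ccc(-[n:6]2[cH:8][c:7](C)[n:4][n:1]2)cc1`. The step drawn here, read from left to right, is a ring closure of an alpha-diazoimine to a 1,2,3-triazole. The left side is one open-chain molecule, and the right side is again one molecule, the triazole; both sides hold the same atoms, so the two are isomers. In the alpha-diazoimine, the imine nitrogen N6 carries a para-methoxyphenyl group. C8 carries one hydrogen, and a methyl group stands on C7. The diazo group has N4 as its inner atom, with a formal positive charge, and N1 as its terminal atom, with a formal negative charge and no substituent. The imine unit and the diazo unit are linked through C8-C7, drawn as a single bond on the left. The ring of the product is five-membered and holds three nitrogens and two carbons. The one new bond is N6-N1, a single bond between the imine nitrogen and the terminal diazo nitrogen, and it closes the ring. No bond between the labelled atoms is broken outright. N6-C8, drawn double on the left, drops to a single bond. C8-C7 rises to a double bond, and C7-N4 drops to a single bond. The formal charges on N4 and N1 are gone on the right, where the molecule is drawn without any charge. Everything here is at B3LYP-D3(BJ)/def2-SVP in the gas phase, the geometries and harmonic frequencies too; both reaction energies are taken between the minima at the two ends of the path, the reactant side's energy being taken off the product side's; the class is one in which one molecule becomes another. The correction of this step is +2.1 kcal/mol: its reaction energy is -21.7 kcal/mol in electronic energy and -19.6 kcal/mol with zero-point energy. Zero-point energy is what vibrations hold even at absolute zero; the number of molecules stays the same, so no free motion is traded for vibration: the correction comes from vibrations that have grown stiffer or softer. Leaving the class aside and counting all 550 computed steps in which one molecule becomes another, none larger than 23 non-hydrogen atoms, the corrections have their median at +0.3 kcal/mol; -1.0 kcal/mol to +2.1 kcal/mol holds four in five; for any such step of a class not counted here the electronic reaction energy stands as the estimate; margin 1.8 kcal/mol. Counting this class alone, 38 steps give a median correction of +2.0 kcal/mol, four in five between +2.0 kcal/mol and +2.2 kcal/mol; this step's own correction lies inside that range. To estimate the reaction energy with zero-point energy of a further step of this class, add 2.0 kcal/mol to its electronic reaction energy and allow 0.2 kcal/mol (how far that range reaches from its median); the two margins come from how far the corrections scatter; the error of the level itself is in neither. On this step the coarser rule adds nothing: -21.7 kcal/mol against -19.6 kcal/mol computed, 2.1 kcal/mol apart, outside the coarser rule's margin of 1.8 kcal/mol. With the class's median instead, -21.7 kcal/mol plus 2.0 kcal/mol makes -19.7 kcal/mol, 0.1 kcal/mol away from the computed -19.6 kcal/mol, inside the class's margin of 0.2 kcal/mol; the nearer estimate is the class's.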